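The first thought on seeing `C[C:2](=O)[CH2:8]/[C:7](C)=[CH:6]/N>>C[C:2](=O)[C:7]1(C)[CH:6](N)[CH2:8]1` is of an open chain closing to a three-membered ring. Reading the labels shows how. In the reactant the acetyl carbon C2 is bonded to the methylene carbon C8. C8 is bonded to C7, which carries a methyl group and is double-bonded to C6, the carbon with the amino group. In the product C2 is bonded to C7, and the ring holds C6, C7 and C8. So C8-C2 breaks, C2-C7 forms, C8-C6 forms, and C7-C6 drops to a single bond.

The forecaster reasoned that the amino group on C6 would push electrons toward C7. That carbon should then reach for the carbonyl carbon C2, and the carbonyl oxygen should take up electron density as C2 changes partners. The forecaster argued that the product would be clearly less stable than the open chain. It reasoned that the saddle point of an uphill step should look like the product, so the transition state should be late. The new C2-C7 bond should then be fairly short, and the old C8-C2 bond should be strongly stretched. The forecaster expected an uncatalysed, uphill rearrangement of this kind to need a barrier well above those of ordinary additions.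

Now to the climb itself. The level is B3LYP-D3(BJ)/def2-SVP in the gas phase and the energies are given in electronic energy, unless something else is named; a barrier is counted from the minimum at the reactant end of the path. A check on the same structures gives a 70.5 kcal/mol barrier in electronic energy above the minimum at the reactant end of the path at M06-2X/def2-TZVP//B3LYP-D3(BJ)/def2-SVP in the gas phase. Another check comes to a 71.8 kcal/mol barrier in electronic energy above the minimum at the reactant end of the path at ωB97M-V/def2-TZVP//B3LYP-D3(BJ)/def2-SVP in the gas phase. The reference figure is a 72.2 kcal/mol barrier in electronic energy above the minimum at the reactant end of the path at B3LYP-D3(BJ)/def2-SVP in the gas phase. The blind forecast of 58.0 kcal/mol for the barrier in electronic energy above the minimum at the reactant end of the path at B3LYP-D3(BJ)/def2-SVP in the gas phase was 14.2 kcal/mol too low. For the whole step the calculation has a 12.6 kcal/mol reaction energy in electronic energy between the minima at the two ends of the path at B3LYP-D3(BJ)/def2-SVP in the gas phase.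

Next come the bonds, beginning with the new link to the acetyl carbon. The optimised structure has C2-C7 at 1.54 Å at the transition state, against C2-C7 at 1.51 Å at the product end of the path. The blind forecast of 2.05 Å for C2-C7 at the transition state was 0.51 Å too long. The bond that breaks starts from C8-C2 at 1.53 Å at the reactant end of the path and stands at C8-C2 at 1.78 Å at the transition state. The forecast of 2.20 Å for C8-C2 was 0.42 Å too long. The bond that closes the ring has C8-C6 at 2.16 Å, against C8-C6 at 1.50 Å at the product end of the path.

How far has each bond come? Charges are IAO charges and bond orders are Wiberg bond orders in the IAO basis. The three bonds that form or break stand at a bond order of 0.85 for C2-C7 at the transition state, a bond order of 0.57 for C8-C2 and a bond order of 0.34 for C8-C6. The old double bond comes in with a bond order of 1.16 for C7-C6. At the two ends of the ring-closing bond, the charges are -0.28 e on C8 at the reactant end of the path and -0.35 e on C8 at the transition state. The amino carbon has -0.04 e on C6 at the reactant end of the path and 0.08 e on C6 at the transition state. C2-C7 has covered 85% of the way to its product bond order. C8-C2 has covered 41% of the way to its product bond order, and C8-C6 has covered 35% of the way to its product bond order. Along the path C8-C2 lags behind C2-C7, and along the path C8-C6 lags behind C2-C7. On average the three forming and breaking bonds stand at 54% of their change in bond order at the transition state. The blind forecast that the transition state would be late does not hold: this is a central transition state.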